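In `C=C[C:8]#[N+:9][O-:7].C1COC([C:6]#[N:3])O1>>C=C[c:8]1[n:9][o:7][c:6](C2OCCO2)[n:3]1`, the bonds to be made are C8-N3 and O7-C6. As drawn, from left to right, this step is a 1,3-dipolar cycloaddition of a nitrile oxide to a nitrile. The nitrile oxide `C=C[C:8]#[N+:9][O-:7]` is a chain of three heavy atoms, C8, N9 and O7, with a triple bond between C8 and N9 and a single bond between N9 and O7. N9 carries the formal positive charge and O7 the formal negative charge. C8 carries a vinyl group, the sole substituent of this reactant. The nitrile `C1COC([C:6]#[N:3])O1` supplies the other two reacting atoms: C6, the cyano carbon, and N3, the cyano nitrogen, joined by a triple bond. C6 is attached to a saturated five-membered ring, a dioxolane, at the ring carbon that stands between the two ring oxygens, and that ring carbon bears one hydrogen. N3 is terminal and bears no substituent. Each new bond joins an end of one reactant to an end of the other: C8, the carbon end of the nitrile oxide, is joined to N3, and O7, its oxygen end, is joined to C6. Two bonds form, and no bond breaks outright. C8-N9 drops from a triple bond to a ring bond, and N3-C6 likewise. N9-O7 is drawn as a single bond on both sides. At the saddle point the reacting atoms form a ring of five atoms. What is new in `C=C[c:8]1[n:9][o:7][c:6](C2OCCO2)[n:3]1` is a five-membered ring of C8, N9, O7, C6 and N3 with no formal charges; C8 now bears the vinyl group and C6 the dioxolane ring. Barriers from the separated molecules, in electronic energy, in the gas phase, on geometries optimised at B3LYP-D3(BJ)/def2-SVP. This step's barrier is 8.1 kcal/mol at B3LYP-D3(BJ)/def2-SVP and 11.3 kcal/mol at ωB97M-V/def2-TZVP: it moves by +3.2 kcal/mol. For that change the class's median is +3.8 kcal/mol over 56 steps computed alike; eight of ten lie between +3.1 kcal/mol and +4.5 kcal/mol; this step lies inside that span. A next step of this class computed alike: its barrier at B3LYP-D3(BJ)/def2-SVP plus the class's median, give or take 0.7 kcal/mol, is what to expect at ωB97M-V/def2-TZVP: it held in eight of ten or more of these steps. For this step too the sum came within the allowance: 11.9 kcal/mol, 0.6 kcal/mol from its barrier at ωB97M-V/def2-TZVP; with nothing added the two barriers lie 3.2 kcal/mol apart; this step is itself among the 56 steps counted.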